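Which bonds have to be made and broken, atom by atom, can be read from the labels in `CC(C)[C:5](C)=[C:6]=O.C1CC1[CH:9]=[O:4]>>CC(C)[C@@:5]1(C)[C:6](=O)[O:4][C@@H:9]1C1CC1`. The step drawn here, read from left to right, is a [2+2] cycloaddition of a ketene with a carbonyl compound to a beta-lactone.

Two bonds form: C5-C9 joins carbon to carbon, and C6-O4 joins carbon to oxygen. No bond breaks outright. C5-C6 drops to a single bond, and C9-O4 drops to a single bond. Each partner therefore gives up one double bond and keeps the same atoms.

Take the ketene partner. C6 stands between C5 and an oxygen atom, with a double bond to each, and carries nothing else. C5 is the substituted end: it bears a methyl group and an isopropyl group, and it has no hydrogen. Both partners are neutral, and neither shows a formal charge.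

The other partner is an aldehyde. C9 bears one hydrogen and a cyclopropyl group, and it has a double bond to O4. The three-membered ring hangs on C9, and none of its bonds appears among those that change.

The pairing is head to tail: the substituted end of the ketene goes to the aldehyde carbon, and the central ketene carbon goes to the aldehyde oxygen. What is new in the product is a four-membered ring of C5, C6, O4 and C9. C6 now bears a carbonyl oxygen outside the ring, C5 has four carbon neighbours, and C9 has oxygen, hydrogen and two carbons. C5 and C9 are both stereocentres, each with a defined configuration as drawn.

Gas phase, electronic energies, barriers from the separated molecules; the geometries come from B3LYP-D3(BJ)/def2-SVP. This step's barrier is 31.5 kcal/mol at B3LYP/def2-SVP and 24.2 kcal/mol at B3LYP-D3(BJ)/def2-SVP: it moves by -7.3 kcal/mol. Among the 357 steps of its class computed alike the median move is -5.8 kcal/mol; between -7.6 kcal/mol and -4.4 kcal/mol lie eight of ten: this step lies inside that span. The barrier at B3LYP/def2-SVP with the class's median added came within 1.8 kcal/mol of the barrier at B3LYP-D3(BJ)/def2-SVP in eight of ten or more of these steps: allow for as much on a next step of the class. For this step the sum is 25.7 kcal/mol and the barrier at B3LYP-D3(BJ)/def2-SVP 24.2 kcal/mol: 1.5 kcal/mol apart, within the allowance.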